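Let us put the step on the board and look at it cold: `FC(F)[CH2:1][OH:9].COC(C[CH:7]=[O:3])OC>>FC(F)[CH:1]=[O:9].COC(C[CH2:7][OH:3])OC`. The forecaster thought straight away that moving two hydrogens between neutral molecules should be costly. It reasoned that no catalyst or metal would be there to organize the two transfers. The forecaster pictured H1 going from C1 to C7 as a hydride, and it pictured H9 going from O9 to O3 as a proton, both in a single passage. It reasoned that both hydrogens would be caught between their old and new partners.

The forecaster argued that the difluoromethyl group on C1 should make H1 a poor hydride donor. It also expected the new carbonyl on C1 to suffer from the neighbouring fluorines. The forecaster judged that the remote acetal should hardly influence C7. The forecaster concluded that an electron-poor aldehyde would be made at the expense of an ordinary one, so the step should run somewhat uphill in enthalpy. The poor donor should also push the barrier above that of a plain alcohol and aldehyde pair, and the forecaster guessed its value on those two arguments. An uphill step should place the transition state toward the product side, so the forecaster guessed a late one. For the two bonds to H9, it reasoned that a late transition state should already have the proton closer to O3 than to O9. The forecaster guessed a length for each of H9-O3 and O9-H9 on that picture.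

Now to what the calculation has to say. The step drawn here, read from left to right, is an uncatalysed transfer of two hydrogens from an alcohol to a carbonyl group. Partner A is `[OH:9][CH2:1]C(F)F`, which bears C1, O9, H1 and H9, and partner B is `COC(C[CH:7]=[O:3])OC`, which bears O3 and C7. Let us read the board once more. O9 is the hydroxyl oxygen on C1, and H9 sits on it. H1 is one of the two hydrogens on C1, which also carries the difluoromethyl group. C7 is the aldehyde carbon and O3 its oxygen. C7 is joined to a methylene that leads to a carbon with two methoxy groups. H1-C7 and H9-O3 form, while H1-C1 and O9-H9 break. C1-O9 rises to a double bond, and C7-O3 drops to a single bond.

How high is the climb from the two molecules? What follows is enthalpy at B3LYP-D3(BJ)/def2-SVP in the gas phase, with each barrier counted from the separated molecules, wherever nothing else is named. We begin with the price of shaping the two partners for their meeting. The 54.4 kcal/mol of electronic energy to distort partner A, the 16.0 kcal/mol of electronic energy to distort partner B and the electronic interaction energy of -50.2 kcal/mol between them add up to the barrier of 20.2 kcal/mol in electronic energy above the separated molecules at B3LYP-D3(BJ)/def2-SVP in the gas phase. Three further treatments of the same structures deserve a place on the board. One gives a 23.5 kcal/mol barrier in enthalpy above the separated molecules at B3LYP-D3(BJ)/def2-TZVP//B3LYP-D3(BJ)/def2-SVP in the gas phase. Another gives a 23.7 kcal/mol barrier in enthalpy above the separated molecules at M06-2X/6-31G(d)//B3LYP-D3(BJ)/def2-SVP in the gas phase. The third gives a 25.8 kcal/mol barrier in enthalpy above the separated molecules at B3LYP/6-31G(d)//B3LYP-D3(BJ)/def2-SVP in the gas phase. For the enthalpy we asked about, the calculation gives a 16.9 kcal/mol barrier in enthalpy above the separated molecules at B3LYP-D3(BJ)/def2-SVP in the gas phase. The blind forecast of 37.0 kcal/mol for the barrier in enthalpy above the separated molecules at B3LYP-D3(BJ)/def2-SVP in the gas phase turned out 20.1 kcal/mol too high.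

Now the geometry, and H9 is the hydrogen we ask about. H9 sits on O9, with O9-H9 at 0.98 Å at the reactant end of the path. Moving along the path, the calculation has O9-H9 at 1.25 Å at the transition state. The forecast of 1.28 Å for O9-H9 turned out 0.03 Å too long, which counts as a hit. The oxygen that takes H9 is O3, and here the optimised structure has H9-O3 at 1.14 Å. The forecast of 1.16 Å for H9-O3 turned out 0.02 Å too long, which counts as a hit. The path finishes with H9-O3 at 0.97 Å at the product end of the path.

We turn to the other hydrogen. H1 sits on C1, with H1-C1 at 1.10 Å at the reactant end of the path. Between the two carbons we find H1-C1 at 1.32 Å at the transition state and H1-C7 at 1.35 Å. Then comes H1-C7 at 1.10 Å at the product end of the path.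

Lengths alone leave the board unfinished, so we need a measure of how far each bond has come. By bond order is meant the Wiberg bond order in the IAO basis, by charge the IAO charge. The bond order of O9-H9 at the transition state, 0.38, is smaller than that of H1-C1, 0.47. The bond order of H1-C7 at the transition state, 0.45, and that of H9-O3, 0.49, are about the same. For C1-O9 and C7-O3 we read a bond order of 1.34 for C1-O9 at the transition state and a bond order of 1.30 for C7-O3.

What does the whole passage look like? The path has a single stage. H9-O3 stands at 54% of its change in bond order at the transition state, and O9-H9 stands at 54% of its change in bond order. H1-C1 stands at 49% of its change in bond order, and H1-C7 stands at 48% of its change in bond order. O9-H9 and H1-C1 are about equally far along at the transition state. On average the four forming and breaking bonds stand at 51% of their change in bond order at the transition state, and the calculation gives a synchronicity of 0.96 at the transition state. The blind forecast that the transition state would be late does not hold: this is a central transition state.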